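`C[C:5]#[N+:2][O-:9].CC(=O)O[CH:3]=[C:8](C)C>>CC(=O)O[C@@H:3]1[O:9][N:2]=[C:5](C)[C:8]1(C)C`

`C[C:5]#[N+:2][O-:9].C[C:8](C)=[CH:3]C=O>>C[C:5]1=[N:2][O:9][C@@H:3](C=O)[C:8]1(C)C`

The two reactions drawn here belong to one class: read from left to right, each is a 1,3-dipolar cycloaddition of a nitrile oxide to an alkene.

Same in both reactions: one partner is the nitrile oxide, the chain C5, N2, O9, with a methyl group on C5, a formal plus charge on N2 and a formal minus charge on O9. The other partner is an alkene with the double bond C8-C3; C8 carries two methyl groups, C3 one hydrogen and one further group. Bonds to track, for both: C5-C8 forms and O9-C3 forms, so two bonds form and none breaks outright. C5-N2 is a triple bond in the reactant and a double bond in the product, and C8-C3 drops to a single bond.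

The one change is the group on C3, and C3 gains a bond, so this group sits directly on a reacting atom. In the acetoxy member it is an acetoxy group, attached through its ester oxygen. In the formyl member it is a formyl group, attached through its carbonyl carbon.

Each product is an isoxazoline, a five-membered ring running C3, O9, N2, C5, C8 and back to C3, with the acetoxy or formyl group on C3, the ring carbon beside O9.

The zero of both barriers is the separated molecules; a gap is called only where it is larger than 1.0 kcal/mol; the geometries come from the gas phase for both media; the kind of energy and the level stay the same throughout: electronic energy, at B3LYP-D3(BJ)/def2-SVP.

In the gas phase, the acetoxy member has a barrier of 12.6 kcal/mol and the formyl member one of 11.1 kcal/mol, a gap of 1.5 kcal/mol with the formyl member as the lower.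

The acetoxy member's barrier stands at 13.8 kcal/mol and the formyl member's at 13.0 kcal/mol in a conductor-like polarizable continuum model of acetonitrile, a gap of 0.8 kcal/mol: too close to call.

Between the gas phase and the conductor-like model of acetonitrile the two barriers move by +1.2 kcal/mol (the acetoxy member) and +1.9 kcal/mol (the formyl member); taken as the formyl member's barrier less the acetoxy member's, the gap is -1.5 kcal/mol in the gas phase and -0.8 kcal/mol in the conductor-like model of acetonitrile, a move of 0.7 kcal/mol.

For the 781 pairs counted in this class, which 884 reactions make up, barriers move by 1.6 kcal/mol in the median, gaps by 0.3 kcal/mol, each taken without its sign; in eight of ten pairs the gap moves by 0.7 kcal/mol at most; among the 445 pairs with a called gap in the gas phase the order is the same in the conductor-like model of acetonitrile for 388, the other way round for 1 and too close to call for 56; this pair is one of those counted.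

For a further pair of this class, what the gap is in the gas phase serves as the estimate in the conductor-like model of acetonitrile, and eight of ten stay within 0.7 kcal/mol of that; against a gap's 0.3 kcal/mol, a barrier's own median move is 1.6 kcal/mol: twice as much or more; none of these numbers says how accurate the continuum model is.

The gap of this pair moves by 0.7 kcal/mol, which lies within the 0.7 kcal/mol that covers eight cases of ten; and the order that is called in the gas phase cannot be called in the conductor-like model of acetonitrile.

How often such an estimate holds was counted on some computed cases of the class; for further cases it may hold less often.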